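`F/[CH:4]=[CH:6]/[CH:9]=[CH2:5].O=C1C=C(F)C(=O)[CH:1]=[CH:3]1`

Student: My notes show several values for the barrier of this one cycloaddition; which of them is the barrier?

Tutor: Start with the ring of six reacting atoms at the endo transition state: C1, C3, C4, C6, C9 and C5. The diene `[CH2:5]=[CH:9]/[CH:6]=[CH:4]/F` brings C4, C6, C9 and C5, and the quinone `O=C1[CH:3]=[CH:1]C(=O)C(F)=C1` brings C1 and C3. C5-C1 forms and C4-C3 forms. C9-C6 rises to a double bond, while C5-C9, C6-C4 and C1-C3 each drop to a single bond. The result is `O=C1C=C(F)C(=O)[C@@H]2CC=C[C@H](F)[C@H]12`. All of this belongs to one saddle point. How high does it lie, in which kind of energy, and above what?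

A convention comes before any value: what follows is electronic energy at ωB97M-V/def2-TZVP on geometries from B3LYP-D3(BJ)/def2-SVP in the gas phase wherever nothing else is named, with each barrier counted from the separated molecules. Under that convention the calculation finds a 13.8 kcal/mol barrier in electronic energy above the separated molecules at ωB97M-V/def2-TZVP//B3LYP-D3(BJ)/def2-SVP in the gas phase.

Now walk through the kinds of energy. With the vibrational ground level included, the same saddle point shows a 15.6 kcal/mol barrier in electronic energy with zero-point energy above the separated molecules at ωB97M-V/def2-TZVP//B3LYP-D3(BJ)/def2-SVP in the gas phase. The thermal step comes next, and it yields a 14.8 kcal/mol barrier in enthalpy above the separated molecules at ωB97M-V/def2-TZVP//B3LYP-D3(BJ)/def2-SVP in the gas phase. What does the free energy do? The harmonic treatment returns a 29.4 kcal/mol barrier in free energy (harmonic, 1 atm) above the separated molecules at ωB97M-V/def2-TZVP//B3LYP-D3(BJ)/def2-SVP in the gas phase. Treating the low modes differently leads to a 29.8 kcal/mol barrier in free energy (low modes after Grimme, 1 atm) above the separated molecules at ωB97M-V/def2-TZVP//B3LYP-D3(BJ)/def2-SVP in the gas phase. One choice is still open. The standard state of a free energy for dissolved species is the agreed reference concentration of one mole per litre for every species, in place of the reference pressure used for gases. On that basis the harmonic value is a 27.5 kcal/mol barrier in free energy (harmonic, 1 M) above the separated molecules at ωB97M-V/def2-TZVP//B3LYP-D3(BJ)/def2-SVP in the gas phase.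

The other question is where the count begins. The two partners can form a complex on the way to the saddle point, and that complex is a zero of its own. From there the computed climb is a 15.8 kcal/mol barrier in electronic energy above the complex of the two partners at ωB97M-V/def2-TZVP//B3LYP-D3(BJ)/def2-SVP in the gas phase. In free energy from this same zero the saddle point stands as a 19.7 kcal/mol barrier in free energy (harmonic, 1 M) above the complex of the two partners at ωB97M-V/def2-TZVP//B3LYP-D3(BJ)/def2-SVP in the gas phase.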